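Note to self, start with what sits on the reacting atoms in `COC(=O)[CH:1]=[N+:7]=[N-:4].C[CH:5]=[S:8]>>COC(=O)[C@H:1]1[N:7]=[N:4][C@H:5](C)[S:8]1`: C1 of the diazo ester carries one hydrogen and the methyl ester group, whose carbonyl carbon is bonded straight to C1, and C5 of the thioaldehyde carries one hydrogen and a methyl group. The step drawn here, read from left to right, is a 1,3-dipolar cycloaddition of a diazo compound to a thiocarbonyl group. The diazo unit is the chain C1, N7, N4, with a formal plus charge on the central N7 and a formal minus charge on the end atom N4. The thiocarbonyl group is C5 double-bonded to S8. Two bonds form: C1-S8 joins the ester-bearing carbon to sulfur, and N4-C5 joins the end nitrogen to the thiocarbonyl carbon. C1-N7 drops to a single bond, and S8-C5 drops to a single bond. The formal charges on N7 and N4 are gone in the product, a five-membered ring of C1, N7, N4, C5 and S8. C1 and C5 are drawn as stereocentres in it, with S8 bonded to both. The geometries are those optimised in the gas phase, and a solvent model enters by single-point energies on them; as its zero a barrier has the separated molecules; every barrier here is an electronic energy at B3LYP-D3(BJ)/def2-SVP. For this step a barrier of 4.7 kcal/mol in the gas phase stands beside one of 6.1 kcal/mol in a conductor-like polarizable continuum model of acetonitrile; that makes a shift of +1.4 kcal/mol. Among the steps counted for the class, 46 in all, a median shift of +1.8 kcal/mol is found, and a span of +0.8 kcal/mol to +2.6 kcal/mol for eight of ten; this step belongs to those counted and lies within that span. For a further step that belongs to this class, to get the barrier in the conductor-like model of acetonitrile, add 1.8 kcal/mol to the one in the gas phase; the margin on that is 1.0 kcal/mol, the span's greatest distance from the median; the margin is on the shift alone, not on how true the continuum model is; at 1.0 kcal/mol the margin is over half of the median's 1.8 kcal/mol: the rule says which way the barrier shifts rather than how far. Taking this step as the case, 4.7 kcal/mol plus 1.8 kcal/mol is 6.5 kcal/mol; computed in the conductor-like model of acetonitrile, the barrier is 6.1 kcal/mol, a distance of 0.4 kcal/mol, inside the margin; with nothing added the gap would be 1.4 kcal/mol.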